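A: Begin with what the forecaster could see: the two drawn structures, the labels on the reacting atoms, the list of bonds that change, the method and the medium. What it could not see was any energy, any distance or any bond order.

B: Then show me the same drawings.

A: The reactant is `C[C:3]1=[N:5][O:8][CH:4]([CH:2]=O)C1`, a five-membered ring. C3 carries a methyl group and a double bond to N5, N5 is bonded to O8, and O8 to C4. C4 bears the formyl group, whose carbon is C2. A methylene closes the ring between C4 and C3.

B: And the product?

A: `C[C@@:3]1([CH:2]=O)C[CH-:4][O+:8]=[N:5]1`. The ring is still there. C3-C2 forms and C4-C2 breaks, so the formyl group has moved from one side of the methylene to the other. As drawn, C4 now has a negative formal charge and O8 a positive one.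

B: How did the forecaster reason from that?

A: The forecaster pictured C2 partly bonded to both ring carbons at once as it crosses the methylene. It reasoned that nothing carries away the electron pair left at C4. The forecaster judged that a product with separated charges and no surrounding medium to help should lie high above the neutral reactant.

B: And from there to the look of the saddle point?

A: The forecaster inferred that the transition state should look like the product. It expected the new bond to C3 to be close to made and the old bond to C4 to be stretched beyond a normal single bond. The forecaster thought the carbonyl of the migrating group could take up some electron density, but it reasoned that this help would not save the barrier from being very high.

B: Good. Now the geometry. Where does C2 sit at the saddle point, starting with the new bond?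

A: The optimised structure has a C3-C2 distance of 1.82 Å at the transition state, against a C3-C2 distance of 1.54 Å at the product end of the path. The blind forecast of 1.90 Å for C3-C2 at the transition state is 0.08 Å longer than the calculated value and counts as a hit.

B: And the bond being given up?

A: It starts from a C4-C2 distance of 1.53 Å at the reactant end of the path and reaches a C4-C2 distance of 2.21 Å at the transition state. For this distance, the forecast of 2.20 Å for C4-C2 is 0.01 Å shorter than the calculated value and counts as a hit.

B: Is that stationary point a proper saddle, and what moves in it?

A: The frequency analysis yields a single imaginary frequency of 475i cm-1. In that motion, of the stretching of the two forming and breaking bonds in the imaginary mode, C3-C2 makes up 54%.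

B: Distances are one measure. How far have the bonds themselves come?

A: A convention is needed here: bond orders are Wiberg bond orders in the IAO basis and charges are IAO charges, at B3LYP-D3(BJ)/def2-SVP. By that measure, C3-C2 stands at 64% of its change in bond order at the transition state, and C4-C2 stands at 68% of its change in bond order. On average the two forming and breaking bonds stand at 66% of their change in bond order.

B: What does that say about the position of the saddle point?

A: The blind forecast that the transition state would be late holds: this is a late transition state.

B: Any hidden stop along the way?

A: As the path was traced, the path has a single stage.

B: Then the energies. State the convention before the values.

A: Here it is: what follows is electronic energy at ωB97M-V/def2-TZVP on geometries from B3LYP-D3(BJ)/def2-SVP in the gas phase wherever nothing else is named, with each barrier counted from the minimum at the reactant end of the path. The two ends of the path are separated by a 49.8 kcal/mol reaction energy in electronic energy between the minima at the two ends of the path at ωB97M-V/def2-TZVP//B3LYP-D3(BJ)/def2-SVP in the gas phase.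

B: How high is the climb?

A: The calculation finds a 63.2 kcal/mol barrier in electronic energy above the minimum at the reactant end of the path at ωB97M-V/def2-TZVP//B3LYP-D3(BJ)/def2-SVP in the gas phase. Set against it, the blind forecast of 55.0 kcal/mol for the barrier in electronic energy above the minimum at the reactant end of the path at ωB97M-V/def2-TZVP//B3LYP-D3(BJ)/def2-SVP in the gas phase lies 8.2 kcal/mol under the calculated value.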